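`Fc1cc(F)cc([C:4](=[O:8])[SiH3:5])c1`

Three groups sit on C4 in the reaction as drawn, `Fc1cc(F)cc([C:4](=[O:8])[SiH3:5])c1>>Fc1cc(F)cc([C:4][O:8][SiH3:5])c1`: the oxygen O8 on a double bond, the silyl group of Si5, and a benzene ring. As drawn, from left to right, this step is a 1,2-shift of silicon from carbon to oxygen in an acylsilane.

What is the reactant? It is one neutral molecule with a carbonyl group at its centre. The carbonyl carbon C4 bears O8, Si5 and one ring carbon. O8 has C4 as its only neighbour. Si5 has C4 as its one bond to a heavy atom, and its other three bonds go to hydrogen.

What stands on the ring next to the reacting atoms? The two ortho positions and the para position hold hydrogen. Two fluorine atoms stand on the two meta positions, and neither is attached to a reacting atom. The ring and its fluorine atoms are drawn unchanged on both sides of the arrow.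

Which bonds change, and between which atoms? Si5-O8 forms. Si5-C4 breaks. C4-O8 drops to a single bond. Reactant and product hold the same atoms, with one molecule on each side of the arrow, and no formal charge stands on any atom of either structure.

What is new in the product? The new bond is the one between silicon and oxygen, so O8 now bears C4 and Si5. C4 now bears only O8 and its ring carbon, with no hydrogen on it: as drawn, it is a neutral divalent carbon.

Barriers from the reactant at its lowest located minimum, in electronic energy, in the gas phase, on geometries optimised at B3LYP-D3(BJ)/def2-SVP. This step's barrier reads 29.3 kcal/mol at M06-2X/def2-TZVP and 29.2 kcal/mol at ωB97M-V/def2-TZVP, a move by -0.1 kcal/mol. In its class, 77 steps computed alike, the same change comes to -0.2 kcal/mol in the median and to between -0.4 kcal/mol and 0.0 kcal/mol in eight of ten: this step lies inside that span. Between M06-2X/def2-TZVP and ωB97M-V/def2-TZVP the class's median move is small, -0.2 kcal/mol: on a next step of this class computed alike it is the allowance that counts: 0.2 kcal/mol around the barrier at M06-2X/def2-TZVP with the median added, as in eight of ten or more of these steps. On this step itself 29.3 kcal/mol with the median added gives 29.1 kcal/mol, 0.1 kcal/mol from the 29.2 kcal/mol at ωB97M-V/def2-TZVP: within that allowance; with nothing added the two barriers lie 0.1 kcal/mol apart; this step is itself among the 77 steps counted.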